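The bonds to be made and broken in `C[C:4](/[CH:7]=[N:2]/c1cccc(Cl)c1)=[N+:6]=[N-:5]>>C[c:4]1[cH:7][n:2](-c2cccc(Cl)c2)[n:5][n:6]1` are quickly named: N2-N5 forms, and no bond is drawn as breaking. Three further bonds change their drawn order: N2-C7 and C4-N6 drop to single bonds, and C7-C4 rises to a double bond. N6-N5 is drawn double on both sides of the arrow.

The reactant is an open chain. C4 is the carbon of a diazo group and carries the methyl group; N6 is bonded to it and bears the formal positive charge, and N5 stands at the end of the group and bears the formal negative charge. C4 is also bonded to C7, a carbon with one hydrogen, and C7 is doubly bonded to N2, the nitrogen of an imine. N2 carries an aryl ring with a chlorine meta to that nitrogen. Read along the chain, the atoms run N5, N6, C4, C7, N2, so the two ends of this stretch are N5 and N2, and joining them closes a ring.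

The product is a triazole with a five-membered ring: three nitrogens in a row, N2, N5 and N6, then C4 and C7. The methyl group stays on C4, the hydrogen on C7 and the aryl ring on N2. Every atom of the reactant is present in the product, so the two are isomers. The formal charges of the diazo group are gone in the product as drawn. The chlorinated aryl ring is drawn the same on both sides.

No structure was relaxed in a solvent: each number there rests on single points at the gas-phase geometries and is set against the gas phase; energies are electronic, at B3LYP-D3(BJ)/def2-SVP, the barrier counted from the minimum at the reactant end of the path; 0.5 kcal/mol or less counts as about the same. In the calculation, the ring closure has a barrier of 6.8 kcal/mol in the gas phase. N5 is bonded to N6 alone in the reactant and to N6 and N2 in the product. With the conductor-like model, acetonitrile raises the barrier by 0.8 kcal/mol; toluene raises it by 0.5 kcal/mol: the second counts as about the same as in the gas phase. With SMD, acetonitrile raises the barrier by 0.2 kcal/mol; toluene lowers it by 0.2 kcal/mol: both count as about the same as in the gas phase. Between the conductor-like model and SMD the barrier differs most for toluene: by 0.7 kcal/mol, SMD's being the lower. Charges are IAO charges. The labelled atoms are the imine nitrogen N2, the imine carbon C7, the diazo carbon C4 and the diazo nitrogens N6 and N5; at them N2-N5 forms, N2-C7 and C4-N6 drop to single bonds, C7-C4 rises to a double bond, and N6-N5 stands drawn double on both sides. Signs aside, the labelled atoms bear 0.24 e less charge at the transition state than at the reactant end of the path. Take 100 steps computed alike whose labelled atoms bear over 0.10 e less charge, signs aside, at the transition state: acetonitrile in the conductor-like model lowers the barrier in 31 of them, leaves it about the same in 36 and raises it in 33; this step is among the 33 with the higher barrier; in SMD acetonitrile leaves this step's barrier about the same.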